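Study notes, reactant end of the path: nothing joined yet, two separate molecules. The whole step as drawn, with labels on the reacting atoms, is `CC(=O)[C:3](C)=[N+:4]=[N-:8].c1coc([C:9]#[CH:2])n1>>CC(=O)[C@@:3]1(C)[N:4]=[N:8][CH:2]=[C:9]1c1ncco1`. The step drawn here, read from left to right, is a 1,3-dipolar cycloaddition of a diazo compound to an alkyne.

The diazo compound is `CC(=O)[C:3](C)=[N+:4]=[N-:8]`. C3 is the diazo carbon; it carries a methyl group and an acetyl group and is doubly bonded to N4. N4 is the central nitrogen, with the formal plus charge, and N8 is the terminal nitrogen, with the formal minus charge. The alkyne is `c1coc([C:9]#[CH:2])n1`. C9 is the inner alkyne carbon and bears a five-membered ring holding one oxygen and one nitrogen; C2 is the terminal carbon and carries the hydrogen. C9-C2 is drawn as a triple bond.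

Now the other side of the arrow, `CC(=O)[C@@:3]1(C)[N:4]=[N:8][CH:2]=[C:9]1c1ncco1`. Two bonds form, C3-C9 and N8-C2, and they close a new five-membered ring made of C3, N4, N8, C2 and C9. C3-N4 drops to a single bond. C9-C2 is drawn double in the new ring. The formal charges on N4 and N8 are gone from the drawing. C3 ends up with four different neighbours: the methyl group, the acetyl group, N4 and C9.

Now for numbers. For everything below, unless the sentence names something else, read every energy as electronic energy at B3LYP-D3(BJ)/def2-SVP in the gas phase and every barrier as measured from the complex of the two partners. As for the bonds, the bond orders are of Wiberg's kind, in the IAO basis.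

Along the path, the atoms to watch are C3 and C9 on one side, N8 and C2 on the other. 26% of the way along the stretch of the path in which the bonds change, the electronic energy at B3LYP-D3(BJ)/def2-SVP in the gas phase lies 19.5 kcal/mol above the complex of the two partners; C3-C9 measures 2.42 Å (bond order 0.17), N8-C2 measures 2.21 Å (0.24).

How high is the top of the climb? The calculation gives a barrier of 20.5 kcal/mol above the complex of the two partners, in electronic energy at B3LYP-D3(BJ)/def2-SVP in the gas phase. Beside that stands a barrier of 21.6 kcal/mol above the complex of the two partners, in electronic energy at ωB97M-V/def2-TZVP//B3LYP-D3(BJ)/def2-SVP in the gas phase.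

Where does the transition state lie? The transition state comes at 35% of the stretch of the path in which the bonds change. How far have the bond changes come there? Judged by how far the bond changes have come at the transition state, 28% on average (under 40% early, over 60% late), the transition state is early; the per cent of the stretch says where it lies on the way, which is another measure. Read as a whole, the path runs in one stage.

Beyond the top, back to C3 and C9, and to N8 and C2. 49% of the way along the stretch of the path in which the bonds change, the electronic energy at B3LYP-D3(BJ)/def2-SVP in the gas phase lies 17.4 kcal/mol above the complex of the two partners; C3-C9 measures 2.16 Å (bond order 0.43), N8-C2 measures 1.96 Å (0.56). The path goes on beyond the point at 49% of that stretch: the energy there is still 59.3 kcal/mol above the minimum at the product end of the path. For the whole step the calculation has a reaction energy that comes to -41.9 kcal/mol between the minima at the two ends of the path, in electronic energy at B3LYP-D3(BJ)/def2-SVP in the gas phase.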